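What the forecaster could see was the drawn structures, the bonds that change, the level and the medium; what it could not see was any number of the calculation. The reaction as drawn is `Clc1ccc([C:7]#[N+:2][S-:8])cc1.N#CC[CH:9]=[CH2:4]>>N#CC[C@H:9]1[S:8][N:2]=[C:7](c2ccc(Cl)cc2)[CH2:4]1`. As drawn, from left to right, this step is a 1,3-dipolar cycloaddition of a nitrile sulfide to an alkene. Partner A is `[S-:8][N+:2]#[C:7]c1ccc(Cl)cc1`, which bears N2, C7 and S8, and partner B is `[CH2:4]=[CH:9]CC#N`, which bears C4 and C9. Partner A carries a para-chlorophenyl ring on C7, and N2 links C7 to the terminal S8. In partner B, C4 is the terminal methylene end of the double bond, and C9 bears a methylene group that carries the cyano group. The bonds to form are C7-C4 and S8-C9. A five-membered ring stands in the product `N#CC[C@@H]1CC(c2ccc(Cl)cc2)=NS1`.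

The forecaster reasoned that a nitrile sulfide should be a high-energy, poorly stabilised dipole. It judged that the para chlorine would do little to tame it. The forecaster argued that the cyano group should act only through a weak inductive pull across the methylene. It judged from these points what the barrier above the separated molecules should be. The forecaster reasoned that the step should be strongly exothermic. An early transition state should go with that, both forming bonds still long. The forecaster reasoned that C7-C4 should be the more advanced bond because it joins two small atoms with a good match of frontier-orbital coefficients. It reasoned that S8-C9 should trail because sulfur is large and its final bond is long.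

The calculation now takes over. The level is ωB97X-D/def2-TZVP//B3LYP-D3(BJ)/def2-SVP in the gas phase and the energies are given in electronic energy, unless something else is named; a barrier is counted from the separated molecules. Along the computed reaction coordinate, the path runs in one stage. Between the frontier orbitals of the two molecules, the gap from the HOMO of partner A to the LUMO of partner B at B3LYP-D3(BJ)/def2-SVP, 5.6 eV, and the gap from the HOMO of partner B to the LUMO of partner A at B3LYP-D3(BJ)/def2-SVP, 5.6 eV, are about the same. Between the two ends of the step, the calculation places a reaction energy in electronic energy between the separate, relaxed molecules of the two sides at ωB97X-D/def2-TZVP//B3LYP-D3(BJ)/def2-SVP in the gas phase that comes to -50.5 kcal/mol. Taken apart, the 14.8 kcal/mol of electronic energy to distort partner A, the 5.6 kcal/mol of electronic energy to distort partner B and the electronic interaction energy of -17.1 kcal/mol between them add up to the barrier of 3.3 kcal/mol in electronic energy above the separated molecules at B3LYP-D3(BJ)/def2-SVP in the gas phase. The height of the climb can then be compared across methods. The barrier in electronic energy above the separated molecules in the gas phase, always with the saddle point and the minima on both sides as optimised at B3LYP-D3(BJ)/def2-SVP, comes to 3.3 kcal/mol at B3LYP-D3(BJ)/def2-SVP, 7.9 kcal/mol at M06-2X/6-311+G(d,p), 9.2 kcal/mol at M06-2X/def2-TZVP, 2.8 kcal/mol at PBE0-D3(BJ)/def2-SVP and 9.7 kcal/mol at ωB97X-D/def2-TZVP. The blind forecast of 14.0 kcal/mol for the barrier in electronic energy above the separated molecules at ωB97X-D/def2-TZVP//B3LYP-D3(BJ)/def2-SVP in the gas phase lies 4.3 kcal/mol over the calculated value.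

The geometry comes next. For the new carbon-carbon bond, the optimised structures have C7-C4 at 1.52 Å at the product end of the path and C7-C4 at 2.23 Å at the transition state. The forecast of 2.25 Å for C7-C4 is 0.02 Å longer than the calculated value and counts as a hit. The new sulfur-carbon bond has S8-C9 at 1.86 Å at the product end of the path and S8-C9 at 2.75 Å at the transition state. The forecast of 2.55 Å for S8-C9 is 0.20 Å shorter than the calculated value.

Distances alone leave open how far each bond has come, and bond orders address that question. Here, by bond order is meant the Wiberg bond order in the IAO basis, by charge the IAO charge, at B3LYP-D3(BJ)/def2-SVP. The saddle point has C7-C4 with a bond order of 0.30 at the transition state and S8-C9 with a bond order of 0.25. Within the old framework of the two molecules stand C7-N2 with a bond order of 2.12 and C4-C9 with a bond order of 1.65. C7-C4 has covered 30% of the way to its product bond order, and S8-C9 has covered 26% of the way to its product bond order. The pair of forming bonds shows a synchronicity of 0.94 at the transition state. On average the two forming bonds stand at 28% of their change in bond order at the transition state. As to the look of the transition state, the blind forecast that the transition state would be early holds: this is an early transition state.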